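Student: How does this step go: `C1=C([C@@]2([C:1]3[C@H]4[C@@H]([C@H](C)CC4)C[C@@]2([C@@H]1C3)CO)C(O)=O)C(C)C.O=C(OC)[CH:8]=[CH2:6]>>O=C(O)[C@@]12[C@@]3(C[C@H]4[C@H]([C@:1]2(C[C@@H]3C=C1C(C)C)[CH2:6][CH:8]C(=O)OC)CC[C@H]4C)CO`?

Tutor: How far apart are C1 and C6 at the transition state, and how high is the barrier there? Let us begin with the drawing. The change drawn is an addition of a carbon radical to an alkene bearing an acceptor group.

Look at the radical carbon of the substrate. C1 carries three carbon neighbours: a ring methylene, a ring methine and a quaternary carbon that bears the carboxylic acid group. Now look at the methyl acrylate. C6 is the methylene end of the double bond, and C8 bears one hydrogen and the ester group.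

Which bonds change? C1-C6 forms, and the drawing shows no bond breaking. C6-C8 becomes single. In the product, the radical centre is C8, beside the ester group.

What do these two bonds look like at the saddle point? The computed structure has C1-C6 at 2.31 Å at the saddle, with C6-C8 measuring 1.35 Å at the transition state. For comparison, the alkene bond shows a C6-C8 separation of 1.33 Å at the reactant end of the path and a C6-C8 distance of 1.48 Å at the product end of the path. The bond between the partners comes to a C1-C6 distance of 1.55 Å at the product end.

What does the step cost, and where does it finish? For the energies, the zero is the partners' complex, in gas-phase free energy (Grimme's treatment of low modes, 1 atm and 298 K). The source of energies and coordinates is a neural network potential named OrbMol v2. The climb comes out as a barrier of 8.3 kcal/mol. For the step as a whole, the computation returns a reaction energy that comes to -19.7 kcal/mol between the two end minima. Only one starting conformer and arrangement of the partners was followed. The potential was fitted to ωB97M-V in def2-TZVPD. The drawing leaves out a hydrogen bond from a hydroxyl hydrogen of the substrate to a carbonyl oxygen of the methyl acrylate, present at the start.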